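A: Here is the step as drawn: `C[CH2:2][C@@H:6](CC=O)[N+:9](C)(C)[O-:4]>>C/[CH:2]=[CH:6]\CC=O.C[N:9](C)[OH:4]`. C6 carries the positively charged nitrogen N9, with its two methyl groups and the negatively charged oxygen O4, and also a chain that ends in an aldehyde group. The neighbouring carbon C2 carries a methyl group and the hydrogen H2.

B: Which bonds have to change?

A: H2-O4 forms, H2-C2 and C6-N9 break, and C2-C6 rises to a double bond. The alkene on the right is drawn cis.

B: So what class of step is this?

A: As drawn, from left to right, this step is a Cope elimination.

B: What would one expect from these structures alone?

A: The forecaster reasoned that the oxide oxygen is a strong internal base. It also reasoned that the positive charge weakens the carbon-nitrogen bond. The forecaster judged that the aldehyde is too remote to help the forming double bond. It expected the cis alkene to add some eclipsing cost to the barrier.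

B: And the overall energy?

A: The forecaster thought that the new pi bond, the new oxygen-hydrogen bond, the lost charge separation and the extra molecule should take the step somewhat downhill, but it expected the cis alkene to cost a little.

B: Then let us have the climb itself, and say how you count it.

A: Unless the sentence names something else, read every energy as electronic energy at ωB97M-V/def2-TZVP on geometries from B3LYP-D3(BJ)/def2-SVP in the gas phase and every barrier as measured from the reactant at its lowest located minimum. The calculation gives a barrier that comes to 27.8 kcal/mol in electronic energy above the reactant at its lowest located minimum at ωB97M-V/def2-TZVP//B3LYP-D3(BJ)/def2-SVP in the gas phase. The blind forecast of 27.0 kcal/mol for the barrier in electronic energy above the reactant at its lowest located minimum at ωB97M-V/def2-TZVP//B3LYP-D3(BJ)/def2-SVP in the gas phase came out 0.8 kcal/mol too low, which counts as a hit.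

B: That is the bare electronic energy. What comes next once vibrations enter?

A: Next comes a barrier that comes to 22.7 kcal/mol in electronic energy with zero-point energy above the reactant at its lowest located minimum at ωB97M-V/def2-TZVP//B3LYP-D3(BJ)/def2-SVP in the gas phase.

B: And the enthalpy?

A: The enthalpy of activation is the heat content of the saddle point minus that of the reactant at constant pressure, with zero-point and thermal energy included. Here the saddle point shows a barrier that comes to 23.0 kcal/mol in enthalpy above the reactant at its lowest located minimum at ωB97M-V/def2-TZVP//B3LYP-D3(BJ)/def2-SVP in the gas phase.

B: Free energy?

A: The harmonic treatment brings a barrier that comes to 22.1 kcal/mol in free energy (harmonic, 1 atm) above the reactant at its lowest located minimum at ωB97M-V/def2-TZVP//B3LYP-D3(BJ)/def2-SVP in the gas phase. The other standard state brings a barrier that comes to 22.1 kcal/mol in free energy (harmonic, 1 M) above the reactant at its lowest located minimum at ωB97M-V/def2-TZVP//B3LYP-D3(BJ)/def2-SVP in the gas phase. Two further variants stand beside these: a barrier that comes to 22.2 kcal/mol in free energy (low modes after Grimme, 1 atm) above the reactant at its lowest located minimum at ωB97M-V/def2-TZVP//B3LYP-D3(BJ)/def2-SVP in the gas phase and a barrier that comes to 22.2 kcal/mol in free energy (low modes after Grimme, 1 M) above the reactant at its lowest located minimum at ωB97M-V/def2-TZVP//B3LYP-D3(BJ)/def2-SVP in the gas phase.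

B: From what other point can the count start?

A: The minimum at the reactant end of the path is a starting point of its own, and from it the calculation has a barrier that comes to 21.7 kcal/mol in electronic energy above the minimum at the reactant end of the path at ωB97M-V/def2-TZVP//B3LYP-D3(BJ)/def2-SVP in the gas phase.

B: Where does the step lead?

A: The path shows a -7.6 kcal/mol reaction energy in electronic energy between the minima at the two ends of the path at ωB97M-V/def2-TZVP//B3LYP-D3(BJ)/def2-SVP in the gas phase. The geometry level has a -10.5 kcal/mol reaction energy in electronic energy between the minima at the two ends of the path at B3LYP-D3(BJ)/def2-SVP in the gas phase. The two sides show a 7.2 kcal/mol reaction energy in electronic energy between the separate, relaxed molecules of the two sides at ωB97M-V/def2-TZVP//B3LYP-D3(BJ)/def2-SVP in the gas phase. The blind forecast of -8.0 kcal/mol for the reaction energy in electronic energy between the separate, relaxed molecules of the two sides at ωB97M-V/def2-TZVP//B3LYP-D3(BJ)/def2-SVP in the gas phase came out 15.2 kcal/mol too low.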